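`CCOC(=O)[C:6]([O:1][CH2:2][CH:8]=[CH2:3])=[CH2:5]`

The ester group stands on C6, and it is the one substituent on the reacting atoms. C6 also carries the ether oxygen O1 and is joined by a double bond to the terminal methylene carbon C5. O1 is bonded to the methylene carbon C2, C2 to the methine carbon C8, and C8 carries a double bond to the terminal methylene carbon C3. C5, C2, C8 and C3 bear hydrogen atoms alone, and the ethyl group sits on the ester oxygen, outside the reacting atoms. The reactant is `CCOC(=O)[C:6]([O:1][CH2:2][CH:8]=[CH2:3])=[CH2:5]`. Its reacting atoms make up an open chain of six, in the sequence C5, C6, O1, C2, C8, C3, with a double bond at each end.

In this step the two ends of that chain meet: the new bond C5-C3 forms, and in the same step O1-C2 breaks. C6-O1 rises to a double bond, while C5-C6 drops to a single bond. At the other end, C2-C8 rises to a double bond and C8-C3 drops to a single bond. At the transition state the reacting atoms form a ring of six atoms, with a boat shape.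

The product is `CCOC(=O)[C:6](=[O:1])[CH2:5][CH2:3][CH:8]=[CH2:2]`. O1 is now a ketone oxygen on C6, and the ester group stays where it was, so the ketone carbonyl and the ester carbonyl stand side by side. C5 and C3, both terminal in the reactant, are now adjacent methylene groups between C6 and C8. C8 keeps its one hydrogen, and C2, which has lost its oxygen, is the terminal methylene carbon of the new alkene. The main chain runs over six carbons from the ester carbon to C2, and neither structure contains a ring.

For this reaction's class there is a card, counted over 45 reactions that we computed ourselves; as drawn, each is a Claisen-type [3,3]-sigmatropic rearrangement of an allyl vinyl or allyl aryl ether, sulfide or amine, and each has a path that joins its two ends; all of them are computed here along the path that passes through a boat-shaped saddle point, and start from an allyl vinyl ether with at most one group, at position 2. At ωB97M-V/def2-TZVP//B3LYP-D3(BJ)/def2-SVP in the gas phase, all energies are electronic; a barrier counts from the minimum at the reactant end of the path. The card's barriers have a median of 33.2 kcal/mol; eight of ten lie between 26.7 kcal/mol and 35.8 kcal/mol. The card's test on itself: each member is left out in turn and given the median of the others; the mean absolute error is 2.0 kcal/mol, and 62% of the estimates lie within two kcal/mol. Made without this reaction, the estimate is 33.1 kcal/mol. Its calculated barrier is 34.2 kcal/mol. That lies inside the span of the card's middle eight tenths. At 1.1 kcal/mol too low, the estimate's miss is smaller than the card's mean error of 2.0 kcal/mol. At the saddle point, for C5-C3 eight of ten of the card's reactions have 2.39 Å to 2.53 Å, the card estimates 2.40 Å, and the calculation gives 2.38 Å; for O1-C2 eight of ten of the card's reactions have 1.92 Å to 1.97 Å, the card estimates 1.94 Å, and the calculation gives 1.98 Å. Judged by how far the bond changes have come, the transition state is central.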